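Before any number, what can be read off the drawings? One reactant is `N[C:4](O)=[CH2:1]`: C4 bears an amino group and a hydroxyl group, and C1 is the terminal methylene carbon double-bonded to it. The other reactant is `C[CH2:9][CH2:8]N`: C8 bears an amino group and H8, and C9, next to it, bears a methyl group and H9.

What must differ between the two sides? In the products the propyl chain has lost H9 and H8, and C4 and C1 carry one of these hydrogens each. Two pairings are possible. Channel 2 is drawn as `N[C:4](O)=[CH2:1].C[CH2:9][CH2:8]N>>C/[CH:9]=[CH:8]/N.N[CH:4](O)[CH3:1]`. Here C4-H9 and C1-H8 form, while H9-C9 and H8-C8 break. Channel 1 is drawn as `N[C:4](O)=[CH2:1].C[CH2:9][CH2:8]N>>C/[CH:9]=[CH:8]\N.N[CH:4](O)[CH3:1]`. Here C4-H8 and C1-H9 form, while H8-C8 and H9-C9 break. In both channels C8-C9 rises to a double bond and C4-C1 drops to a single bond. In both, the reacting atoms form a ring of six atoms at the transition state. The saturated product is `CC(N)O` on either side of the fork. The other product is `C/C=C\N` in channel 1, with methyl and amino groups on the same side of the double bond, and `C/C=C/N` in channel 2, with these groups on opposite sides.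

Which pairing should be favoured, judged from the drawings alone? The forecaster reasoned that C4 would be the electron-poor end of the double bond and C1 the electron-rich end. It reasoned that the hydrogen on C8 would be hydridic and that the hydrogen on C9 would go more readily to an electron-rich carbon. The forecaster argued that channel 1 would match both forming bonds in charge, and that channel 2 would reverse the pairing at an electronic cost. The forecaster thought that the cis product of channel 1 would count against that channel, and it judged that the polarity match would outweigh this. The forecaster expected that channel 1 would have the lower barrier, and it guessed the size of the gap.

The level is B3LYP-D3/TZVP in the gas phase and the energies are given in electronic energy, unless something else is named; a barrier is counted from the separate reactants, each as the data set optimised it on its own. The energies are the RGD1 data set's own, at B3LYP-D3/TZVP; the set assigned each saddle point to its reaction with a trained classifier and reports no path followed from any of them at a DFT level; bond orders and charges are ours, at B3LYP-D3(BJ)/def2-SVP on the data set's geometries. Concerning the two barriers, the blind forecast that channel 1 would have the lower barrier holds: the barrier in electronic energy at B3LYP-D3/TZVP in the gas phase (above the separate reactants, each as the data set optimised it on its own) on channel 1, 52.0 kcal/mol, is lower than that on channel 2, 54.7 kcal/mol. The blind forecast of 2.0 kcal/mol for the gap by which channel 1 would lie below the other, both barriers taken in electronic energy at B3LYP-D3/TZVP in the gas phase (above the separate reactants, each as the data set optimised it on its own), came out 0.7 kcal/mol too small, which counts as a hit.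

What do the two saddle points look like, bond by bond? The optimised structure of channel 1 shows lengths of 1.24 Å for C4-H8 and 1.64 Å for C1-H9 and 1.51 Å for H8-C8 and 1.23 Å for H9-C9 at the transition state of channel 1. The optimised structure of channel 2 has lengths of 1.50 Å for C4-H9 and 1.29 Å for C1-H8 and 1.26 Å for H9-C9 and 1.50 Å for H8-C8 at the transition state of channel 2.

Can lengths of different bonds be trusted alone? A second measure is needed, and the bond orders are of Wiberg's kind, in the IAO basis, at B3LYP-D3(BJ)/def2-SVP on the data set's geometries. C4-H8 stands at 63% of its change in bond order at the transition state of channel 1, and C1-H9 stands at 30% of its change in bond order. For the breaking bonds of that channel, H8-C8 stands at 64% of its change in bond order, and H9-C9 stands at 32% of its change in bond order. C4-H9 stands at 36% of its change in bond order at the transition state of channel 2, and C1-H8 stands at 60% of its change in bond order. For the breaking bonds of this channel, H9-C9 stands at 38% of its change in bond order, and H8-C8 stands at 61% of its change in bond order. The transition state is central in both channels.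

How do the two forming bonds compare within each saddle point? C4-H8 is further along than C1-H9 at the transition state of channel 1, and C1-H8 is further along than C4-H9 at the transition state of channel 2. And the two breaking bonds? At the transition state of channel 1, H8-C8 is further along than H9-C9, and H8-C8 is further along than H9-C9 at the transition state of channel 2.

What of the two sides of the reaction as wholes? The reaction energy in electronic energy at B3LYP-D3/TZVP in the gas phase (between the molecules of the two sides, each as the data set optimised it on its own) on channel 1, -2.3 kcal/mol, and that on channel 2, -1.9 kcal/mol, are about the same.

And the gap between the two saddle points, as computed? The barrier in electronic energy at B3LYP-D3/TZVP in the gas phase (above the separate reactants, each as the data set optimised it on its own) of channel 2 lies 2.7 kcal/mol above that of channel 1. Does a gap of that size single out a channel? Channel 1 and channel 2 lie too close to name a winner.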